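`N[C:7]1=[CH:10]C[C:2](=O)[NH:6]N1>>N[C:7]1([CH:10]2C[C:2]2=O)N[NH:6]1` is the first reaction of this case and `C[N:11]1[C@H]2[C@H]3C[C@@H]1[C@H:5]32>>C[NH+:11]1[C@H]2[C@H]3C[C@@H]1[C-:5]32` is the second. Which has the higher barrier, the rearrangement of a six-membered cyclic hydrazide into two three-membered rings or the shift of a hydrogen from carbon to nitrogen inside a caged amine, and how does the gap between the two compare in electronic energy and in free energy?

The reactant of the first reaction, `N[C:7]1=[CH:10]C[C:2](=O)[NH:6]N1`, is a single six-membered ring. Going round it from C7, one meets the alkene carbon C10, an unlabelled methylene group, the carbonyl carbon C2, the nitrogen N6, and a second nitrogen that closes the ring back onto C7. C7 is drawn with a double bond to C10 and carries an amino group outside the ring. C2 and N6 make up an amide link, and N6 is joined to the other ring nitrogen: a hydrazide unit. Each of the two ring nitrogens bears one hydrogen, C10 bears one, the methylene group two and the amino group two.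

Four bonds change in this rearrangement. C2-C10 forms, N6-C7 forms, N6-C2 breaks, and C7-C10 drops to a single bond. The reacting atoms are C2, C10, C7 and N6, and at the saddle point they form a ring of four. In the product, `N[C:7]1([CH:10]2C[C:2]2=O)N[NH:6]1`, the six-membered ring is gone. C10, the methylene group and C2 now make a three-membered ring that keeps the carbonyl oxygen on C2, a cyclopropanone. C7, N6 and the other nitrogen make another three-membered ring. The two small rings are joined through the single bond between C7 and C10, and C7, now bonded to four atoms, still carries the amino group. Every hydrogen ends on the atom on which it started.

The reactant of the second reaction, `C[N:11]1[C@H]2[C@H]3C[C@@H]1[C@H:5]32`, is a saturated tertiary amine built into a cage of six ring atoms. N11 carries a methyl group and is bonded to two cage carbons. C5 is bonded to three other cage carbons and to H5. Two of those three carbons are the ones attached to N11. C5 and N11 are thus the two non-adjacent members of a four-membered ring, with no bond drawn between them. The cage also contains a three-membered carbon ring, of which C5 is a member, and a four-membered carbon ring that includes C5 and the one methylene group. All hydrogens of this molecule stand on carbon: three on the methyl group, two on the methylene group, and one on each of the four remaining cage carbons.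

Two bonds change here: C5-H5 breaks and N11-H5 forms. The skeleton of carbon and nitrogen is drawn with the same connections on both sides of the arrow. In the product, `C[NH+:11]1[C@H]2[C@H]3C[C@@H]1[C-:5]32`, N11 has four bonds and a formal positive charge, while C5 keeps its three bonds to carbon and has a formal negative charge. The molecule stays neutral overall. New at the end are a nitrogen-hydrogen bond and a pair of opposite formal charges within one cage.

Read side by side, both drawings show an isomerisation of a small nitrogen-containing ring compound, and three-membered rings appear in both, in the product of the hydrazide and on either side for the amine. The contrasts are many. The hydrazide has a carbonyl group, a carbon-carbon double bond, three nitrogens and hydrogens on nitrogen; the amine has one nitrogen, single bonds throughout and no oxygen. The hydrazide redraws its ring skeleton and ends free of formal charges; the amine keeps its skeleton and ends with two. A comparison of this pair isolates none of these contrasts from the others. On the points that the drawings settle, one or more of the bonds that form or break in the second reaction end at a hydrogen atom, in the first reaction none does; both start from one molecule and end as one.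

All barriers here stand at ωB97M-V/def2-TZVP on geometries from B3LYP-D3(BJ)/def2-SVP in the gas phase; each barrier is counted from the minimum at the reactant end of the path. A frequency calculation at B3LYP-D3(BJ)/def2-SVP gives the zero-point and thermal terms; the temperature is 298.15 K. From electronic energy to free energy, the first reaction's barrier in kcal/mol reads 90.1 (electronic energy), 87.1 (zero-point energy added), 87.0 (enthalpy), 87.3 (free energy, harmonic, 1 atm), 87.2 (free energy, low modes after Grimme, 1 M). The second reaction's barrier in kcal/mol: electronic energy 92.9; with zero-point energy 88.6; enthalpy 88.8; free energy (harmonic, 1 atm) 88.4; free energy (low modes after Grimme, 1 M) 88.4. A move of the standard state from 1 atm to 1 M changes neither free-energy barrier: one species goes in and one saddle point comes out in each reaction. The low modes' treatment after Grimme moves the first reaction's barrier by -0.1 and the second's by 0.0 kcal/mol in the last step, apart from the standard state.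

Between the ring rearrangement and the hydrogen shift, in electronic energy the second reaction's barrier is the higher by 2.8 kcal/mol, in free energy (low modes after Grimme, 1 M) by 1.2 kcal/mol: the gap has shrunk by 1.6 kcal/mol. Read for the caged amine and for the hydrazide in turn, with zero-point energy the second reaction's barrier changes by -4.3 and the first reaction's by -3.0 kcal/mol: the lower step, by 1.3 kcal/mol, is the second reaction's. Counted off the drawings, the hydrazide has seven bonds to hydrogen and the caged amine nine; the first reaction has seven modes above 2,500 cm-1 in the reactant and seven at the saddle point; the second has nine and eight; in both the first count equals the number of bonds to hydrogen atoms; the second reaction has one such mode fewer at its saddle point and one bond to hydrogen that breaks, C5-H5; the first reaction has none fewer and none that breaks. Where a hydrogen leaves carbon in the caged amine and every hydrogen keeps its place in the hydrazide, of the two zero-point steps the modes above 2,500 cm-1 give +0.3 in the first reaction and -4.5 kcal/mol in the second, 4.8 kcal/mol apart, the lower in the second reaction; all other modes together give -3.3 in the first and +0.2 kcal/mol in the second. In the present pair, one rearrangement of ring atoms and one hydrogen transfer, the zero-point step is the lower where a hydrogen is among the atoms whose bonds form or break, as in 79 of 100 pairs of this kind. In the second reaction the bond to hydrogen that is being broken has lost its stiff stretch at the saddle point: that motion has become the way over the barrier; half a quantum of a stretch near 3,000 cm-1, some 4 kcal/mol, is no longer there to be paid. For the rearrangement of the six-membered ring into two three-membered rings, among the 2,894 reactions from one molecule with no hydrogen among the atoms whose bonds form or break, whose changing bonds close a ring of four, the zero-point step has a median of -1.9 and its first and last tenth at -3.3 and -0.8 kcal/mol: the first reaction's, -3.0 kcal/mol, lies between these two tenths. Turning to the transfer of a hydrogen from the cage carbon to the amine nitrogen, the second reaction's zero-point step, -4.3 kcal/mol, lies between the first and the last tenth of the 624 reactions from one molecule, where a hydrogen goes from carbon to nitrogen: median -3.9, first and last tenth -4.9 and -3.1 kcal/mol.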